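Both cages carry the same reacting atoms, and the drawn reaction of the hydrogen member sets them out: `C[C@@:6]12CC[C@@H:8]([N:4]=[N:9]1)[N:3]=[N:1]2>>C[C:6]1=[N:9][N:4]=[CH:8]CC1.[N:3]#[N:1]`. C6 bears a methyl group and C8 a hydrogen, and the two carbons are joined by two azo bridges and a two-carbon bridge. C6-N1 and N3-C8 break, N1 and N3 leave as dinitrogen, C6-N9 and C8-N4 each rise to a double bond, and N4-N9 drops to a single bond. The organic product is `C[C:6]1=[N:9][N:4]=[CH:8]CC1`, a six-membered ring. The methylthio member, `CS[C@H]1C[C@H:8]2[N:4]=[N:9][C@:6]1(C)[N:1]=[N:3]2`, differs in one group: a methylthio group on the bridge carbon bonded to C6. That carbon is next to a reacting atom and neither gains nor loses a bond of its own in the step.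

The forecaster reasoned that the group would press on the methyl at C6 and on the azo nitrogens in the compact cage. These contacts should relax as the cage opens toward a flatter transition state, and the reactant would be raised more than the transition state. The forecaster also held, mistakenly, that a sulfur lone pair should delocalize partial radical or cationic character at C6, though the saturated carbon between sulfur and C6 rules out conjugation. The inductive pull of sulfur was thought to work weakly against this. The forecaster concluded that the methylthio member would have the lower barrier and gave a figure for the gap.

What follows is electronic energy at ωB97M-V/def2-TZVP on geometries from B3LYP-D3(BJ)/def2-SVP in the gas phase wherever nothing else is named, with each barrier counted from the reactant at its lowest located minimum. The blind forecast that the methylthio member would have the lower barrier holds: the barrier in electronic energy above the reactant at its lowest located minimum at ωB97M-V/def2-TZVP//B3LYP-D3(BJ)/def2-SVP in the gas phase for the methylthio member, 11.4 kcal/mol, is lower than that for the hydrogen member, 12.9 kcal/mol. Between the two members, the barrier in electronic energy above the reactant at its lowest located minimum at ωB97M-V/def2-TZVP//B3LYP-D3(BJ)/def2-SVP in the gas phase of the methylthio member lies 1.5 kcal/mol below that of the hydrogen member. As to the size of that gap, the blind forecast of 1.2 kcal/mol for the gap by which the methylthio member would lie below the other, both barriers taken in electronic energy above the reactant at its lowest located minimum at ωB97M-V/def2-TZVP//B3LYP-D3(BJ)/def2-SVP in the gas phase, came out 0.3 kcal/mol too small, which counts as a hit.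

Attention now passes to the two transition states, taken one bond at a time. Charges are IAO charges and bond orders are Wiberg bond orders in the IAO basis, at B3LYP-D3(BJ)/def2-SVP. The methylthio group stands beside C6. The bond to ask about is C6-N1; then comes N3-C8, at the bridgehead that carries the hydrogen. C6-N1 and N3-C8 are about equally far along at the transition state of the hydrogen member, and at the transition state of the methylthio member, C6-N1 and N3-C8 are about equally far along. Along the path, the transition state is central in both members. Set side by side, the two members are about the same in the share of its change in bond order that C6-N1 has made, the share of its change in bond order that N3-C8 has made, the charge on C6, the charge on N1, the charge on N3 and the charge on C8, all at the transition state.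

At the end of the step, the reaction energy in electronic energy between the separate, relaxed molecules of the two sides at ωB97M-V/def2-TZVP//B3LYP-D3(BJ)/def2-SVP in the gas phase for the methylthio member, -37.0 kcal/mol, is lower than that for the hydrogen member, -35.4 kcal/mol. A further view comes from the level used for the geometries: the barrier in electronic energy above the reactant at its lowest located minimum at B3LYP-D3(BJ)/def2-SVP in the gas phase for the hydrogen member, 9.8 kcal/mol, is higher than that for the methylthio member, 8.5 kcal/mol.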